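The groups at the reacting atoms can be read off the reaction as drawn: `c1coc([C:2](/[CH:7]=[CH:9]/CCC[CH:6]=[CH2:5])=[CH2:8])n1>>c1coc([C:2]2=[CH:7][C@@H:9]3CCC[C@H:6]3[CH2:5][CH2:8]2)n1`.

As drawn, from left to right, this step is an intramolecular Diels-Alder reaction.

Which atoms make up the diene? C8 is a terminal methylene carbon, joined to C2 by a double bond. C2 bears no hydrogen. Its substituent is an oxazole ring, a five-membered ring attached through the carbon that stands between the ring oxygen and the ring nitrogen. C2 is also joined by a single bond to C7, which carries one hydrogen and is joined by a double bond to C9. C9 carries one hydrogen and a saturated chain. The diene is therefore the run of four carbons C8, C2, C7 and C9, with the oxazole ring on the inner carbon C2.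

What is its partner? The chain on C9 consists of three methylene groups and ends at C6. C6 carries one hydrogen and is joined by a double bond to C5, a terminal methylene carbon. The alkene and the diene belong to one molecule, linked by this chain, and the alkene carries no other substituent.

Which bonds change? Two bonds form, C9-C6 and C8-C5. C9-C7 drops to a single bond. C2-C8 drops to a single bond. C6-C5 drops to a single bond. C7-C2 rises to a double bond.

What is new in the product? A six-membered ring runs through C2, C7, C9, C6, C5 and C8, and its one double bond is C7-C2. The three methylene groups of the chain and the new bond C9-C6 close a five-membered ring, fused to the six-membered ring at C9 and C6. C2 bears the oxazole ring, C7, C9 and C6 bear one hydrogen each, and C5 and C8 are methylene carbons.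

Both barriers count from the reactant at its lowest located minimum, at B3LYP-D3(BJ)/def2-SVP, with geometries and harmonic frequencies of that level, as an ideal gas at 298.15 K and 1 atm; in this class one molecule passes through the saddle point. From electronic to Gibbs free energy a barrier adds three changes: zero-point energy, thermal enthalpy, and entropy times minus the temperature. In electronic energy 19.9 kcal/mol, in free energy 23.7 kcal/mol: this reaction's correction comes to +3.8 kcal/mol. One molecule keeps its translation and nearly all its rotation: the entropy term alone comes to +4.3 kcal/mol. 338 reactions counted for the class: a median correction of +4.1 kcal/mol, four in five between +2.8 kcal/mol and +5.1 kcal/mol; here it lies inside that range. What to try on a further reaction of the class: add 4.1 kcal/mol, allow a margin of 1.3 kcal/mol; at least four cases in five stayed inside that. 19.9 kcal/mol plus 4.1 kcal/mol makes 24.0 kcal/mol; computed: 23.7 kcal/mol; the gap, 0.3 kcal/mol, lies inside the margin.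

How often such an estimate holds was counted on some computed cases of the class; for further cases it may hold less often.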